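Question: which bonds must the step `[N-:4]=[N+:8]=[O:1].CCO[CH:2]=[C:6](C)C>>CCO[C@H:2]1[O:1][N:8]=[N:4][C:6]1(C)C` make and break, and what does the drawing place at the reacting atoms?

The step drawn here, read from left to right, is a 1,3-dipolar cycloaddition of nitrous oxide to an alkene.

O1-C2 forms and N4-C6 forms; these are the two new bonds of the product side. No bond is lost outright: O1-N8 drops to a single bond, and C2-C6 drops to a single bond. The left side holds two molecules. Nitrous oxide is drawn as an open chain of three atoms, with a formal negative charge on the terminal N4, a formal positive charge on the central N8, and O1 at the other end. The alkene has C2 and C6 as its two carbons. C2 carries an ethoxy group, bonded through its oxygen, and one hydrogen; C6 carries two methyl groups and no hydrogen. The right side holds one neutral molecule, a five-membered ring that runs O1, N8, N4, C6, C2 and closes back to O1, with a double bond between N8 and N4. In it, C2 bears two oxygens, ring atom O1 and the ethoxy oxygen, and is drawn as a stereocentre of one configuration. C6 bears N4 and both methyl groups.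

The comparison is of electronic energies in the gas phase; each reaction energy is taken between the separate, relaxed molecules of the two sides; one set of geometries, optimised at B3LYP-D3(BJ)/def2-SVP, serves both levels. At B3LYP-D3(BJ)/def2-SVP this step's reaction energy is -12.9 kcal/mol; at B3LYP-D3(BJ)/def2-TZVP it is -8.4 kcal/mol: a shift of +4.5 kcal/mol. Over 284 counted steps of this class, the shift has its median at +4.0 kcal/mol; +3.4 kcal/mol to +4.7 kcal/mol holds eight of ten; this step, one of those counted, lies inside that span. Given a further step of the class, add 4.0 kcal/mol to the value at B3LYP-D3(BJ)/def2-SVP, and the result estimates that step's reaction energy at B3LYP-D3(BJ)/def2-TZVP, allowing 0.7 kcal/mol, as far as that span reaches from the median; the margin tells how well the one level can stand in for the other in this class, not how accurate either is. On this step: -12.9 kcal/mol plus 4.0 kcal/mol gives -8.9 kcal/mol; the calculation at B3LYP-D3(BJ)/def2-TZVP has -8.4 kcal/mol; the two values lie 0.5 kcal/mol apart, inside the margin; if the 4.0 kcal/mol is left out, the gap comes to 4.5 kcal/mol. On the same geometries the more reliable ωB97M-V/def2-TZVP gives this step a reaction energy of -18.4 kcal/mol.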